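Notes to self on the ring closure of `[CH:2]#[N+:4][NH-:6]` with `[CH2:9]=[CH:8]C1CC1`.

The ring in which everything happens has five atoms: C2, N4 and N6 from the three-atom partner, C8 and C9 from the alkene. Labelled, the reaction is `[CH:2]#[N+:4][NH-:6].C1CC1[CH:8]=[CH2:9]>>C1CC1[C@@H:8]1[CH:2]=[N:4][NH:6][CH2:9]1`. In `[CH:2]#[N+:4][NH-:6]` the chain runs C2, N4, N6, with a formal plus on N4 and a formal minus on N6. In `C1CC1[CH:8]=[CH2:9]` the cyclopropyl group sits on C8, and C9 is the plain methylene end. The product `[CH:2]1=[N:4][NH:6][CH2:9][C@@H:8]1C1CC1` is a five-membered ring with the cyclopropyl group still attached to C8, which is now a stereocentre.

Reading off the drawings: C2-C8 forms and N6-C9 forms. These two are the new ring bonds. C2-N4 drops to a double bond, and C8-C9 drops to a single bond. The carbon end of the chain goes to the substituted alkene carbon, the nitrogen end goes to the methylene carbon. The cyclopropane ring is a bystander in the drawing; none of its bonds is among those that change.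

Questions I want answered while walking the path. Is there an intermediate with only one ring bond made, or one continuous passage? Where on the path does the top of the hill sit? How far have the two new bonds come there, and how does one stand against the other? How high is the hill?

Conventions, so I do not confuse myself when I reread this: bond orders are Wiberg bond orders in the IAO basis and charges are IAO charges. Also, what follows is electronic energy at B3LYP-D3(BJ)/def2-SVP in the gas phase wherever nothing else is named, with each barrier counted from the complex of the two partners.

On the overall form of the passage, the path runs in one stage.

Now the walk. On the way up the thing to look at is the pair of gaps between the chain ends and the alkene carbons, and what has been paid in energy with the gaps as they stand there: 26% into the stretch of the path in which the bonds change, the electronic energy at B3LYP-D3(BJ)/def2-SVP in the gas phase stands at 11.7 kcal/mol above the complex of the two partners; C2-C8 is 2.42 Å long (bond order 0.18), N6-C9 is 2.48 Å long (0.16).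

Next thing to find is the top itself. In the calculation, the transition state lies at 35% of the stretch of the path in which the bonds change, and judged by how far the bond changes have come, the transition state is early. For the two ring bonds against each other, C2-C8 and N6-C9 are about equally far along at the transition state.

The height of that top comes out as a barrier of 12.3 kcal/mol in electronic energy above the complex of the two partners at B3LYP-D3(BJ)/def2-SVP in the gas phase. A single point on the same geometry puts beside it a barrier of 13.7 kcal/mol in electronic energy above the complex of the two partners at ωB97M-V/def2-TZVP//B3LYP-D3(BJ)/def2-SVP in the gas phase.

Past the top I want a marker for each new bond on its own. For the carbon-carbon one, C2-C8 is half changed at 50% of the stretch of the path in which the bonds change. For the nitrogen-carbon one, N6-C9 is half changed at 54% of that stretch.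

What remains is the product end of the stretch. Look again at the same two distances and their bond orders, now against the lengths of ordinary single bonds, and at where the energy has got to relative to the starting complex: 96% into the stretch of the path in which the bonds change, the electronic energy at B3LYP-D3(BJ)/def2-SVP in the gas phase stands at 40.1 kcal/mol below the complex of the two partners; C2-C8 is 1.59 Å long (bond order 0.95), N6-C9 is 1.71 Å long (0.90).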